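The bonds to be made and the bonds to be given up can be read from the reaction as drawn, `CC(=O)[N-:5][N+:2](C)=[CH2:3].CO[CH:8]=[CH2:1]>>CO[C@@H:8]1[CH2:3][N:2](C)[N:5](C(C)=O)[CH2:1]1`. The step drawn here, read from left to right, is a 1,3-dipolar cycloaddition of an azomethine imine to an alkene. Two bonds form, C3-C8 and N5-C1. Of the double bonds in the starting molecules, C3-N2 drops to a single bond and C8-C1 drops to a single bond. One reactant, `[CH2:3]=[N+:2](C)[N-:5]C(C)=O`, is an open chain of three atoms: C3 is a methylene carbon doubly bonded to N2; N2 carries a methyl group and the formal positive charge; N5, singly bonded to N2, carries an acetyl group and the formal negative charge. The other reactant, `[CH2:1]=[CH:8]OC`, is methyl vinyl ether: C8 bears the methoxy group and one hydrogen, and C1 is the terminal methylene carbon. The product, `CO[C@@H:8]1[CH2:3][N:2](C)[N:5](C(C)=O)[CH2:1]1`, contains a new five-membered ring of C3, N2, N5, C1 and C8 and carries no formal charges; C8 is now a stereocentre. Geometries from B3LYP-D3(BJ)/def2-SVP; on them electronic energies in the gas phase, barriers from the separated molecules. +4.1 kcal/mol: by so much this step's barrier moves from B3LYP-D3(BJ)/def2-SVP, 11.5 kcal/mol, to B3LYP-D3(BJ)/def2-TZVP, 15.6 kcal/mol. Its class, 97 steps computed alike, has a median of +4.2 kcal/mol for that change, with eight of ten from +3.5 kcal/mol to +5.0 kcal/mol: this step lies inside that span. Take the barrier at B3LYP-D3(BJ)/def2-SVP of a next step computed alike and add the median of its class; the barrier at B3LYP-D3(BJ)/def2-TZVP should lie within 0.8 kcal/mol of that: it held in eight of ten or more of these steps. Left as it stands, this step's 11.5 kcal/mol at B3LYP-D3(BJ)/def2-SVP lies 4.1 kcal/mol from its barrier at B3LYP-D3(BJ)/def2-TZVP; once the median is added the distance is 0.1 kcal/mol (the sum: 15.7 kcal/mol): within the allowance. This step belongs to the 97 steps counted.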